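The reactant is `C=C(/C=C\C)C1OCCO1`, with labels `C1COC([C:6](=[CH2:1])/[CH:2]=[CH:4]\[CH3:8])O1`. C6 carries three things: the terminal methylene C1 by a double bond, the chain carbon C2 by a single bond, and the acetal carbon of a five-membered ring with two oxygen atoms. C2 is doubly bonded to C4, and C4 bears the methyl carbon C8, on which H8 sits. The methyl group and C6 stand on the same side of the double bond between C2 and C4.

Which bonds change can be read from the product `C1COC(/[C:6]([CH3:1])=[CH:2]/[CH:4]=[CH2:8])O1`. H8-C8 breaks and H8-C1 forms. C6-C1 drops to a single bond and C4-C2 drops to a single bond. C2-C6 rises to a double bond and C8-C4 rises to a double bond. The ring on C6 keeps all its bonds.

What would one expect from these structures alone? The forecaster pictured a hydrogen migrating from one end of a five-carbon chain to the other through a cyclic arrangement of the reacting atoms. The forecaster reasoned that the methyl hydrogen could reach the methylene end after a rotation about the single bond in the chain. The forecaster judged that the ring on C6 takes no part in the bond changes, so its influence on the barrier should be small. The barrier was expected to resemble that of hydrogen shifts in simple dienes.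

The forecaster argued that the hydrogen travels between two carbons of like character, a methyl end turning into a methylene end and the reverse. The two bonds to H8 should therefore change in concert, with the hydrogen roughly midway at the saddle point. The forecaster expected one concerted stage, with no intermediate and no hidden second phase.

Two conventions are needed to follow the path. For the energies, the level is B3LYP-D3(BJ)/def2-SVP in the gas phase and the energies are given in electronic energy, unless something else is named; a barrier is counted from the minimum at the reactant end of the path. For the bonds, by bond order is meant the Wiberg bond order in the IAO basis, by charge the IAO charge.

Where does H8 stand on the reactant side of the summit? The thing to look at is its distance to each of the two carbons: 27% into the stretch of the path in which the bonds change, the electronic energy at B3LYP-D3(BJ)/def2-SVP in the gas phase stands at 23.8 kcal/mol above the minimum at the reactant end of the path; H8-C1 is 1.78 Å long (bond order 0.13), H8-C8 is 1.15 Å long (0.81).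

How high is the summit itself? The path passes over a barrier of 33.0 kcal/mol in electronic energy above the minimum at the reactant end of the path at B3LYP-D3(BJ)/def2-SVP in the gas phase. On the same geometries the second functional yields a barrier of 37.1 kcal/mol in electronic energy above the minimum at the reactant end of the path at ωB97M-V/def2-TZVP//B3LYP-D3(BJ)/def2-SVP in the gas phase. On the height, the blind forecast of 34.0 kcal/mol for the barrier in electronic energy above the minimum at the reactant end of the path at B3LYP-D3(BJ)/def2-SVP in the gas phase lies 1.0 kcal/mol over the calculated value and counts as a hit.

Where along the stretch does the summit lie? In the calculation, the transition state lies at 50% of the stretch of the path in which the bonds change. The blind forecast that the transition state would be central holds: judged by how far the bond changes have come, the transition state is central.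

The next thing to look at is the product side, again through the two distances from H8: 77% into the stretch of the path in which the bonds change, the electronic energy at B3LYP-D3(BJ)/def2-SVP in the gas phase stands at 20.4 kcal/mol above the minimum at the reactant end of the path; H8-C1 is 1.13 Å long (bond order 0.83), H8-C8 is 1.81 Å long (0.11).

How do the two bonds to H8 share the path? By the computed bond orders, H8-C8 reaches half of its change at 50% of the stretch of the path in which the bonds change, and H8-C1 reaches half of its change at 51% of that stretch. As to the sequence, the blind forecast that the two bonds would change together along the path is left without a verdict here.

What remains is the shape of the whole path, and here the forecast that the path would run in one stage holds: along the path the bonds change in one stage.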